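I start with what is drawn. The reactant is `CS[C:5](=[S:2])[O:8][CH2:7][CH:9]1CCCC1`. C5 carries a methylthio group, the doubly bonded S2 and the oxygen O8. O8 is tied to the methylene C7. C7 hangs on C9, a carbon of a five-membered carbocycle, and C9 bears H9.

Now the bookkeeping. H9-S2 forms. H9-C9 breaks, and C7-O8 breaks. C9-C7 rises to a double bond, O8-C5 rises to a double bond, and C5-S2 drops to a single bond. The reacting atoms close a ring of six at the transition state. Out come `CSC(=O)S` and `C=C1CCCC1`.

What would one expect from the structures alone? The forecaster reasoned that the cyclopentane would be flexible enough to bring H9 alongside the breaking carbon-oxygen bond at little extra cost. It reasoned that the large, polarizable sulfur should reach the hydrogen readily, and that the weak carbon-sulfur pi bond should keep the climb accessible. For the energy balance, the forecaster thought that the new carbon-carbon pi bond, the sulfur-hydrogen bond and the new carbonyl would nearly pay for the bonds given up, so it guessed a slightly uphill step.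

I need a convention before any energy: the level is ωB97M-V/def2-TZVP//B3LYP-D3(BJ)/def2-SVP in the gas phase and the energies are given in electronic energy, unless something else is named; a barrier is counted from the reactant at its lowest located minimum. For this saddle point I get a 43.4 kcal/mol barrier in electronic energy above the reactant at its lowest located minimum at ωB97M-V/def2-TZVP//B3LYP-D3(BJ)/def2-SVP in the gas phase. On the height of the climb, the blind forecast of 34.0 kcal/mol for the barrier in electronic energy above the reactant at its lowest located minimum at ωB97M-V/def2-TZVP//B3LYP-D3(BJ)/def2-SVP in the gas phase came out 9.4 kcal/mol too low. The blind forecast of 6.0 kcal/mol for the reaction energy in electronic energy between the separate, relaxed molecules of the two sides at ωB97M-V/def2-TZVP//B3LYP-D3(BJ)/def2-SVP in the gas phase came out 4.1 kcal/mol too low.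

Next I change the kind of energy. With the vibrations at their ground level, going from electronic energy to electronic energy with zero-point energy at B3LYP-D3(BJ)/def2-SVP in the gas phase lowers the barrier, counted from the reactant at its lowest located minimum, by 4.3 kcal/mol. The enthalpy of activation is the difference in heat content between saddle point and reactant, thermal terms included. Here the calculation has a 39.1 kcal/mol barrier in enthalpy above the reactant at its lowest located minimum at ωB97M-V/def2-TZVP//B3LYP-D3(BJ)/def2-SVP in the gas phase. The free energy comes as a 39.4 kcal/mol barrier in free energy (harmonic, 1 atm) above the reactant at its lowest located minimum at ωB97M-V/def2-TZVP//B3LYP-D3(BJ)/def2-SVP in the gas phase. Treating the low modes differently, I find a 39.2 kcal/mol barrier in free energy (low modes after Grimme, 1 atm) above the reactant at its lowest located minimum at ωB97M-V/def2-TZVP//B3LYP-D3(BJ)/def2-SVP in the gas phase. At the other standard state stands a 39.4 kcal/mol barrier in free energy (harmonic, 1 M) above the reactant at its lowest located minimum at ωB97M-V/def2-TZVP//B3LYP-D3(BJ)/def2-SVP in the gas phase.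

Now other levels on the same geometries: with the saddle point and the minima on both sides kept as optimised at B3LYP-D3(BJ)/def2-SVP, the barrier in electronic energy above the reactant at its lowest located minimum in the gas phase comes to 37.6 kcal/mol at B3LYP-D3(BJ)/def2-SVP, 39.4 kcal/mol at B3LYP/6-31G(d), 38.3 kcal/mol at B3LYP-D3(BJ)/6-31G(d), 43.7 kcal/mol at ωB97X-D/def2-SVP and 43.4 kcal/mol at ωB97M-V/def2-TZVP. Against the geometry's own level, set against B3LYP-D3(BJ)/def2-SVP, ωB97X-D/def2-SVP//B3LYP-D3(BJ)/def2-SVP raises the barrier, counted from the reactant at its lowest located minimum, by 6.0 kcal/mol, both in electronic energy in the gas phase.

The media come at the end. For toluene, going from the gas phase to the SMD (solvation model based on density) continuum model of toluene at B3LYP-D3(BJ)/def2-SVP, in electronic energy, moves the barrier, counted from the reactant at its lowest located minimum, by 0.4 kcal/mol, which counts as about the same. For acetonitrile, going from the gas phase to the SMD (solvation model based on density) continuum model of acetonitrile at B3LYP-D3(BJ)/def2-SVP, in electronic energy, lowers the barrier, counted from the reactant at its lowest located minimum, by 1.3 kcal/mol.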